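`Clc1cccc(C[C:5]#[CH:9])c1.C[S:3][OH:2]`

Notes to self on what "the barrier" means for this step.

C9 is the terminal alkyne carbon and carries its own hydrogen. C5, the internal alkyne carbon, carries a methylene that leads on to a chlorophenyl ring. On the other partner, S3 carries a methyl group and O2, and O2 carries H2. The step as drawn: `Clc1cccc(C[C:5]#[CH:9])c1.C[S:3][OH:2]>>C[S@@:3](/[CH:9]=[CH:5]/Cc1cccc(Cl)c1)=[O:2]`. As drawn, from left to right, this step is a syn addition of a sulfenic acid to an alkyne over five centres, giving the vinyl sulfoxide.

Reading the drawing: two bonds form, C5-H2 and C9-S3, and one breaks, O2-H2. H2 moves from O2 to C5, and S3 attaches at C9. O2 stays on S3, now as the sulfoxide oxygen, and C5 and C9 end up joined by a double bond.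

How high is the saddle point? Counted from where? Does the number stay put when the energies are recomputed on the same geometries? And what happens once a continuum medium replaces the bare molecules?

Energies are given in electronic energy at ωB97M-V/def2-TZVP//B3LYP-D3(BJ)/def2-SVP in the gas phase, unless something else is named, and a barrier is counted from the separated molecules. For this step, the calculation gives a barrier of 15.5 kcal/mol above the separated molecules, in electronic energy at ωB97M-V/def2-TZVP//B3LYP-D3(BJ)/def2-SVP in the gas phase.

Now the other starting point: the complex of the two partners, the minimum at the reactant end of the path. The same saddle point stands at a barrier of 22.8 kcal/mol above the complex of the two partners, in electronic energy at ωB97M-V/def2-TZVP//B3LYP-D3(BJ)/def2-SVP in the gas phase.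

How far apart do the two starting points lie? Counted from the complex of the two partners the barrier in electronic energy at B3LYP-D3(BJ)/def2-SVP in the gas phase is 11.1 kcal/mol higher than counted from the separated molecules. One caution: in a basis of this size each partner borrows the other's basis functions once the two are close, which lowers the complex and the transition state by a few kcal/mol against the separated molecules (basis-set superposition).

Next question: what do other levels make of the same structures? On the geometries optimised at B3LYP-D3(BJ)/def2-SVP, the saddle point's and those of the minima on both sides, the barrier in electronic energy above the separated molecules in the gas phase comes to 8.7 kcal/mol at B3LYP-D3(BJ)/def2-SVP, 9.2 kcal/mol at B3LYP-D3(BJ)/6-31G(d), 18.0 kcal/mol at ωB97X-D/6-311+G(d,p), 15.2 kcal/mol at ωB97X-D/def2-TZVP and 15.5 kcal/mol at ωB97M-V/def2-TZVP.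

Each of these also has a shift against the level of the geometries. Staying with the same functional, from B3LYP-D3(BJ)/def2-SVP to B3LYP-D3(BJ)/6-31G(d)//B3LYP-D3(BJ)/def2-SVP the barrier, counted from the separated molecules, moves by 0.5 kcal/mol, which counts as about the same; both barriers are in electronic energy in the gas phase. Next, from B3LYP-D3(BJ)/def2-SVP to ωB97X-D/6-311+G(d,p)//B3LYP-D3(BJ)/def2-SVP the barrier, counted from the separated molecules, rises by 9.3 kcal/mol; both barriers are in electronic energy in the gas phase. And from B3LYP-D3(BJ)/def2-SVP to ωB97X-D/def2-TZVP//B3LYP-D3(BJ)/def2-SVP the barrier, counted from the separated molecules, rises by 6.5 kcal/mol; both barriers are in electronic energy in the gas phase.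

Last, the continuum media, each treated with two models. For the first medium, at B3LYP-D3(BJ)/def2-SVP, in electronic energy, a conductor-like polarizable continuum model of acetonitrile in place of the gas phase raises the barrier, counted from the separated molecules, by 3.5 kcal/mol, and at B3LYP-D3(BJ)/def2-SVP, in electronic energy, the SMD (solvation model based on density) continuum model of acetonitrile in place of the gas phase raises the barrier, counted from the separated molecules, by 3.5 kcal/mol. For the second, at B3LYP-D3(BJ)/def2-SVP, in electronic energy, a conductor-like polarizable continuum model of toluene in place of the gas phase raises the barrier, counted from the separated molecules, by 2.0 kcal/mol, and at B3LYP-D3(BJ)/def2-SVP, in electronic energy, the SMD (solvation model based on density) continuum model of toluene in place of the gas phase raises the barrier, counted from the separated molecules, by 1.8 kcal/mol.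

Where does the step lead?

The path shows a reaction energy between the minima at the two ends of the path, in electronic energy at B3LYP-D3(BJ)/def2-SVP in the gas phase that comes to -15.3 kcal/mol. The step shows a reaction energy between the minima at the two ends of the path, in electronic energy at ωB97M-V/def2-TZVP//B3LYP-D3(BJ)/def2-SVP in the gas phase that comes to -24.0 kcal/mol.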